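What sits on the reacting atoms has to be known first, and the drawing answers that: `N#Cc1cccc([N:7]=[N+:5]=[N-:8])c1.C/[CH:4]=[CH:3]\[N+](=O)[O-]>>C[C@H:4]1[N:7](c2cccc(C#N)c2)[N:5]=[N:8][C@H:3]1[N+](=O)[O-]`. N7 carries the aryl ring with its cyano group, N8 is the free end of the nitrogen chain, and N5 stands between them. C3 bears the nitro group and C4 bears the methyl group, and a double bond joins the two carbons. Two bonds form, N7-C4 and N8-C3, and the product holds a ring of five atoms. The step drawn here, read from left to right, is a 1,3-dipolar cycloaddition of an azide to an alkene.

How high should the climb be? The forecaster reasoned that the nitro group on C3 turned the alkene into a strong acceptor for electrons from the azide. It reasoned that the linear azide would have to bend. The cyano group was expected to damp the azide slightly and to raise the barrier somewhat. The methyl group on C4 was expected to add slight resistance at that carbon. The forecaster concluded that the acceptor alkene would still bring the barrier down. And the overall energy? The forecaster argued that turning two pi bonds into two sigma bonds would be strongly exothermic, and that lost conjugation between the nitro group and the alkene would temper this.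

Any number needs its terms stated: the level is ωB97M-V/def2-TZVP//B3LYP-D3(BJ)/def2-SVP in the gas phase, the energies are given in electronic energy and a barrier is counted from the separated molecules, unless something else is named. The calculation finds a 17.8 kcal/mol barrier at ωB97M-V/def2-TZVP//B3LYP-D3(BJ)/def2-SVP in the gas phase, in electronic energy, above the separated molecules. The blind forecast of 14.0 kcal/mol for the barrier in electronic energy above the separated molecules at ωB97M-V/def2-TZVP//B3LYP-D3(BJ)/def2-SVP in the gas phase was 3.8 kcal/mol too low.

Is that the barrier a reader should quote? Zero-point energy is the first thing to ask about, and with it the step has an 18.8 kcal/mol barrier at ωB97M-V/def2-TZVP//B3LYP-D3(BJ)/def2-SVP in the gas phase, in electronic energy with zero-point energy, above the separated molecules. Enthalpy comes next, with an 18.3 kcal/mol barrier at ωB97M-V/def2-TZVP//B3LYP-D3(BJ)/def2-SVP in the gas phase, in enthalpy, above the separated molecules.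

The quantity that governs a rate is the cost of reaching the saddle point with heat and entropy both counted at a given temperature. The harmonic treatment brings a 32.0 kcal/mol barrier at ωB97M-V/def2-TZVP//B3LYP-D3(BJ)/def2-SVP in the gas phase, in free energy (harmonic, 1 atm), above the separated molecules. Going from electronic energy to free energy (harmonic, 1 atm) at B3LYP-D3(BJ)/def2-SVP in the gas phase raises the barrier, counted from the separated molecules, by 14.2 kcal/mol. How much rests on the low modes? Treated after Grimme, they bring a 32.9 kcal/mol barrier at ωB97M-V/def2-TZVP//B3LYP-D3(BJ)/def2-SVP in the gas phase, in free energy (low modes after Grimme, 1 atm), above the separated molecules. The standard state remains to be asked about. A molar standard state brings a 30.1 kcal/mol barrier at ωB97M-V/def2-TZVP//B3LYP-D3(BJ)/def2-SVP in the gas phase, in free energy (harmonic, 1 M), above the separated molecules. With the low modes after Grimme, the same state brings a 31.0 kcal/mol barrier at ωB97M-V/def2-TZVP//B3LYP-D3(BJ)/def2-SVP in the gas phase, in free energy (low modes after Grimme, 1 M), above the separated molecules.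

Where does the step lead? The path ends with a -23.0 kcal/mol reaction energy at ωB97M-V/def2-TZVP//B3LYP-D3(BJ)/def2-SVP in the gas phase, in electronic energy, between the minima at the two ends of the path. The geometry method has a -17.4 kcal/mol reaction energy at B3LYP-D3(BJ)/def2-SVP in the gas phase, in electronic energy, between the minima at the two ends of the path. The separate molecules show a -28.6 kcal/mol reaction energy at ωB97M-V/def2-TZVP//B3LYP-D3(BJ)/def2-SVP in the gas phase, in electronic energy, between the separate, relaxed molecules of the two sides. The blind forecast of -30.0 kcal/mol for the reaction energy in electronic energy between the separate, relaxed molecules of the two sides at ωB97M-V/def2-TZVP//B3LYP-D3(BJ)/def2-SVP in the gas phase was 1.4 kcal/mol too low, which counts as a hit.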